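Read from the drawn structures, the diene `[CH2:1]=[CH:6]/[CH:4]=[CH:5]/C1CC1` carries a cyclopropyl group on C5, while its other terminus, C1, is an unsubstituted methylene end. Between them stand C4 and C6, each bearing one hydrogen. The partner `O=C1[CH:8]=[CH:2]C(=O)O1` is a five-membered cyclic anhydride whose two alkene carbons, C2 and C8, each sit next to a carbonyl group. With labels on the reacting atoms the step is `C1CC1/[CH:5]=[CH:4]/[CH:6]=[CH2:1].O=C1OC(=O)[CH:2]=[CH:8]1>>O=C1OC(=O)[C@@H:2]2[C@@H:5](C3CC3)[CH:4]=[CH:6][CH2:1][C@H:8]12`.

Two bonds form: C1-C8 is a new bond at the methylene end, and C5-C2 is a new bond at the carbon that bears the cyclopropyl group. C1-C6 drops to a single bond, C4-C5 drops to a single bond, and C8-C2 drops to a single bond. C6-C4 rises to a double bond. The product `O=C1OC(=O)[C@H]2CC=C[C@H](C3CC3)[C@@H]12` thus holds a new cyclohexene ring fused to the anhydride ring, with the cyclopropyl group on a carbon adjacent to the ring fusion. At the saddle point the reacting atoms form a ring of six atoms, and the located approach is the exo one. The saddle point and the minima on both sides were optimised at B3LYP-D3(BJ)/def2-SVP in the gas phase; each further level enters as a single point on those geometries.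

What a review can take from this case is narrow, and it is best put as questions. How high is the barrier of this step? By how much does the number differ when another level is applied to the same set of structures? And which way does each difference go? The comparison covers these levels and this saddle point only, and it carries no judgement on which value is to be trusted.

A convention is needed before any value is quoted: energies are given in electronic energy at B3LYP-D3(BJ)/def2-SVP in the gas phase, unless something else is named, and a barrier is counted from the separated molecules.

The shifts come before the barriers themselves. Keeping the name of the geometry's own level closest at hand, set against B3LYP-D3(BJ)/def2-SVP, B3LYP/6-31G(d)//B3LYP-D3(BJ)/def2-SVP raises the barrier, counted from the separated molecules, by 11.1 kcal/mol, both in electronic energy in the gas phase. For the next level in the series, set against B3LYP-D3(BJ)/def2-SVP, M06-2X/def2-TZVP//B3LYP-D3(BJ)/def2-SVP raises the barrier, counted from the separated molecules, by 6.2 kcal/mol, both in electronic energy in the gas phase. Finally, set against B3LYP-D3(BJ)/def2-SVP, PBE0-D3(BJ)/def2-SVP//B3LYP-D3(BJ)/def2-SVP lowers the barrier, counted from the separated molecules, by 1.7 kcal/mol, both in electronic energy in the gas phase.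

The absolute values can now be placed side by side, and in the calculation, on the geometries optimised at B3LYP-D3(BJ)/def2-SVP, the saddle point's and those of the minima on both sides, the barrier in electronic energy above the separated molecules in the gas phase comes to 6.4 kcal/mol at B3LYP-D3(BJ)/def2-SVP, 17.5 kcal/mol at B3LYP/6-31G(d), 12.6 kcal/mol at M06-2X/def2-TZVP and 4.7 kcal/mol at PBE0-D3(BJ)/def2-SVP.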